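Two bonds have to be made in the step `C[N-:3][N+:5]#[C:1]c1ccc(C#N)cc1.C1C[C:8](=[O:9])C1>>C[N:3]1[N:5]=[C:1](c2ccc(C#N)cc2)[O:9][C:8]12CCC2`: C1-O9 forms and N3-C8 forms. No bond breaks outright as drawn. O9-C8 drops to a single bond, and C1-N5, drawn as a triple bond in the starting molecule `C[N-:3][N+:5]#[C:1]c1ccc(C#N)cc1`, stands as a double bond in the product `C[N:3]1[N:5]=[C:1](c2ccc(C#N)cc2)[O:9][C:8]12CCC2`. The atoms N3, N5, C1, O9 and C8 end up in one ring of five atoms, and C8 remains a member of the ring of four carbon atoms that it has in the ketone `O=C1CCC1`.

The comparison concerns one group. In this member a 4-cyanophenyl group sits on C1. The other member starts from `C[N-:3][N+:5]#[C:1]c1cc(F)cc(F)c1`, with a 3,5-difluorophenyl group on the same carbon, and the ketone is common to both. The change therefore stands directly on an atom that gains a bond, in C1-O9. N3, the nitrogen end of the second new bond, is joined to C1 through N5.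

What does exchanging the group do to the barrier? Do the two transition states differ at C1-O9, the bond on the carbon that carries the group? And at N3-C8, on the other end of the same molecule?

For the energies, energies are given in electronic energy at ωB97M-V/def2-TZVP//B3LYP-D3(BJ)/def2-SVP in the gas phase and a barrier is counted from the separated molecules, unless something else is named. On the barrier itself, from the 3,5-difluorophenyl member to the 4-cyanophenyl member the barrier in electronic energy above the separated molecules at ωB97M-V/def2-TZVP//B3LYP-D3(BJ)/def2-SVP in the gas phase goes down by 1.3 kcal/mol, from 4.3 kcal/mol to 3.0 kcal/mol.

Now to the transition states of the two members, each with its reacting atoms in a ring of five atoms. In what follows, by bond order is meant the Wiberg bond order in the IAO basis, at B3LYP-D3(BJ)/def2-SVP. Where on the path does each one stand? In the calculation, the transition state is early in both members. The bond on the group's own carbon comes up next, then the one at the other end, and then the evenness of their change. In the optimised structures, the two members are about the same in the C1-O9 distance, the N3-C8 distance, the mean share of their change in bond order that the two forming bonds have made and the synchronicity, all at the transition state.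

The remaining question is where the step ends, with the ring closed and the product relaxed. For the two members, the reaction energy in electronic energy between the separate, relaxed molecules of the two sides at ωB97M-V/def2-TZVP//B3LYP-D3(BJ)/def2-SVP in the gas phase for the 3,5-difluorophenyl member, -58.9 kcal/mol, is higher than that for the 4-cyanophenyl member, -60.0 kcal/mol.

One further comparison of the two barriers closes this account. The barrier in electronic energy above the separated molecules at B3LYP-D3(BJ)/def2-SVP in the gas phase for the 3,5-difluorophenyl member, 0.7 kcal/mol, and that for the 4-cyanophenyl member, 0.6 kcal/mol, are about the same.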